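`C[C@@:9]1([CH:1]=O)[CH:8]=[CH:2][CH:3]=[C:4]1CC#N`

The bonds at stake are C1-C4 and C1-C9, in the reaction `C[C@@:9]1([CH:1]=O)[CH:8]=[CH:2][CH:3]=[C:4]1CC#N>>C[C:9]1=[CH:8][CH:2]=[CH:3][C@:4]1(CC#N)[CH:1]=O`. The step drawn here, read from left to right, is a [1,5]-sigmatropic shift of an acyl group around a cyclopentadiene ring.

The reactant `C[C@@:9]1([CH:1]=O)[CH:8]=[CH:2][CH:3]=[C:4]1CC#N` holds a five-membered carbon ring. Going round it, the ring atoms are C9, C8, C2, C3 and C4, and C4 closes back onto C9, its neighbour. The drawn double bonds of the ring are C2-C8 and C4-C3, and these two are joined through the single bond C3-C2. C9 stands outside that diene. It has four carbon neighbours: C8 and C4 in the ring, the carbon of a methyl group, and C1, the carbon of a formyl group. C1 carries its oxygen and one hydrogen. C4, next door, carries a cyanomethyl group, whose methylene carbon joins the ring to the cyano group. C8, C2 and C3 each carry one hydrogen. The reacting atoms therefore bear these groups: a methyl group on C9, a cyanomethyl group on C4, and the oxygen and hydrogen of the formyl group on C1.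

The product `C[C:9]1=[CH:8][CH:2]=[CH:3][C@@:4]1([CH:1]=O)CC#N` is an isomer of the reactant, and it also holds a five-membered carbon ring. C1-C4 forms and C1-C9 breaks, so the formyl group passes from C9 to its ring neighbour C4, with its own oxygen and hydrogen still in place. One bond forms and one breaks. The remaining changes lie inside the ring. C9-C8 rises to a double bond, and C3-C2 rises to a double bond. C4-C3 drops to a single bond, and C2-C8 drops to a single bond. The methyl group stays on C9 and the cyanomethyl group stays on C4. As drawn, C4 in the product has four carbon neighbours: C3, C9, the methylene carbon and C1. C9 now carries the methyl group as a member of a ring double bond. The stereocentre of the drawing is C9 in the reactant and C4 in the product.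

Energies are electronic, at B3LYP-D3(BJ)/def2-SVP in the gas phase, counted from the minimum at the reactant end of the path; how far a bond has come means the share made of its change in Wiberg bond order between the path's two ends. The barrier comes to 12.2 kcal/mol, the reaction energy to -2.3 kcal/mol. The saddle point has C1-C4 at 1.87 Å (bond order 0.44) and C1-C9 at 1.86 Å (bond order 0.45). On the mean the two forming and breaking bonds have come 49% of their way at the saddle point; the 138 steps of its class computed alike show a median of 50%, eight of ten between 48% and 52%: this step lies at the lower edge of that span, within a point of its end. Up to a reaction energy of -1.4 kcal/mol, their median, these steps make up the half with the lower reaction energies, with saddle points at a median of 49%; the other half at 51%: in this class the bonds have come less far at the saddle points of the steps with the lower reaction energies; this step is of the half with the lower reaction energies. Beside two other classes computed alike, from the most downhill on, each with its median reaction energy and the median of how far the bonds have come at its saddle points: a diimide reduction of an alkyne, 70 steps: -89.3 kcal/mol, 15%; a 1,4-shift of a hydrogen from the syn alkyl group of a carbonyl oxide to its end oxygen, 39 steps: -17.0 kcal/mol, 43%; this step's class, 138 steps: -1.4 kcal/mol, 50%. In this step's class the bonds have come within 2 points of the class's median in eight of ten or more of the steps: so much to allow for on a next step of the class; less far the lower that next step's reaction energy.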